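Start with what is drawn. The reactant `N/[CH:6]=[C:7](\N)[N:9]=[C:3]=O` is an open chain: C6 carries one hydrogen and an amino group, and it is doubly bonded to C7. C7 carries a second amino group and is singly bonded to N9. N9 belongs to an isocyanate group, so it is doubly bonded to C3, and C3 is doubly bonded to its oxygen. The product `N[CH:6]1[C:3](=O)[N:9]=[C:7]1N` is a ring of four atoms as drawn, made of C6, C3, N9 and C7, with the oxygen still on C3 as a carbonyl group and both amino groups where they were.

Comparing the two drawings gives the list of changes. C6-C3 forms, and it is the only new bond. C7-C6 drops to a single bond. C7-N9 rises to a double bond. N9-C3 drops to a single bond. Nothing breaks outright; the chain closes on itself, and in the calculation the reacting atoms form a ring of four atoms at the transition state.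

That leaves the questions a drawing cannot settle. How far apart are C6 and C3 where the bond changes start, and what has the molecule already paid in energy there? Where on the way does the transition state lie, and how long is the new bond at that point? How high is the barrier? Does the ring closure run through in one go or in parts?

Two conventions are needed for the walk along the path. For the energies, what follows is electronic energy at B3LYP-D3(BJ)/def2-SVP in the gas phase wherever nothing else is named, with each barrier counted from the minimum at the reactant end of the path. For the bonding, the bond orders are of Wiberg's kind, in the IAO basis and the charges are IAO charges.

The place to begin is the reactant end of the stretch, with an eye on the gap between the amino-bearing carbon and the isocyanate carbon: at 2% of the stretch of the path in which the bonds change the electronic energy at B3LYP-D3(BJ)/def2-SVP in the gas phase is 18.8 kcal/mol above the minimum at the reactant end of the path, with C6-C3 at 2.38 Å (bond order 0.09).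

Next, stay with that same pair of atoms and go on to the top of the profile. The search for the saddle point finds that the transition state comes at 28% of the stretch of the path in which the bonds change. The ring-closing contact there is the thing to inspect, and at 28% of the stretch of the path in which the bonds change the electronic energy at B3LYP-D3(BJ)/def2-SVP in the gas phase is 26.3 kcal/mol above the minimum at the reactant end of the path, with C6-C3 at 2.11 Å (bond order 0.38). As a check on progress of this one bond, C6-C3 is half changed at 33% of the stretch of the path in which the bonds change.

On the question of parts, the path has a single stage. As for the character of the saddle point, judged by how far the bond changes have come, the transition state is central.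

What remains is the height of the climb. The path's own level yields a 26.3 kcal/mol barrier in electronic energy above the minimum at the reactant end of the path at B3LYP-D3(BJ)/def2-SVP in the gas phase. A single-point energy on the same geometries puts beside it a 24.5 kcal/mol barrier in electronic energy above the minimum at the reactant end of the path at ωB97M-V/def2-TZVP//B3LYP-D3(BJ)/def2-SVP in the gas phase.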